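`CC(C)(C)O/[CH:7]=[CH:6]/[O:3][CH2:2][CH:4]=[CH2:1]`

Two bonds carry this rearrangement: C7-C1 forms and O3-C2 breaks. The starting material is `CC(C)(C)O/[CH:7]=[CH:6]/[O:3][CH2:2][CH:4]=[CH2:1]`, an allyl ether of an enol whose other alkene carbon, C7, bears a tert-butoxy group. The product is the aldehyde `CC(C)(C)O[C@H:7]([CH2:1][CH:4]=[CH2:2])[CH:6]=[O:3]`.

Reading the drawings, the allyl group is let go at its oxygen-bound methylene, C2, and is picked up at its terminal carbon, C1. The other four bonds of the reacting set are reshuffled in the same step. C6-O3 rises to a double bond and gives the aldehyde carbonyl. C2-C4 rises to a double bond and becomes the new terminal alkene. C7-C6 drops to a single bond. C4-C1 drops to a single bond. C7 ends up with four different groups, a new stereocentre next to the aldehyde. At the transition state the reacting atoms form a ring of six atoms, and the calculation describes it as a chair.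

That leaves the questions a drawing cannot settle. Where along the way does the transition state lie? Do the two key bonds change together, or one after the other? How high is the barrier?

Two conventions are needed for the walk along the path. For the energies, what follows is electronic energy at B3LYP-D3(BJ)/def2-SVP in the gas phase wherever nothing else is named, with each barrier counted from the minimum at the reactant end of the path. For the bonding, the bond orders are of Wiberg's kind, in the IAO basis.

Start at the reactant end, and look at the gap between the two carbons that must join and at the ether bond that must go: at 3% of the stretch of the path in which the bonds change the electronic energy at B3LYP-D3(BJ)/def2-SVP in the gas phase is 9.6 kcal/mol above the minimum at the reactant end of the path, with C7-C1 at 2.68 Å (bond order 0.05), O3-C2 at 1.48 Å (0.88).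

What does the sequence of the two events look like from there? In the calculation, along the path C7-C1 lags behind O3-C2. Each bond can be given a marker for this. For the ether bond, O3-C2 reaches half of its change at 35% of the stretch of the path in which the bonds change. For the new carbon-carbon bond, C7-C1 reaches half of its change at 57% of that stretch.

Where does the top of the hill sit on the same scale? The computed profile shows that the transition state comes at 39% of that stretch.

The next place worth a look lies a little beyond the top, between those two markers. The same two distances and their bond orders are the things to watch: at 48% of the stretch of the path in which the bonds change the electronic energy at B3LYP-D3(BJ)/def2-SVP in the gas phase is 20.7 kcal/mol above the minimum at the reactant end of the path, with C7-C1 at 2.30 Å (bond order 0.38), O3-C2 at 2.07 Å (0.29).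

Is there any stop on the way? By the computed profile, the path has a single stage.

Now the height of the climb, which is what a chemist planning this rearrangement asks about. The path itself has a barrier of 21.6 kcal/mol in electronic energy above the minimum at the reactant end of the path at B3LYP-D3(BJ)/def2-SVP in the gas phase. A second energy evaluation on the same geometries yields a barrier of 28.0 kcal/mol in electronic energy above the minimum at the reactant end of the path at ωB97M-V/def2-TZVP//B3LYP-D3(BJ)/def2-SVP in the gas phase.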